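`C/[C:4](=[N:2]/[CH2:6][C:5](=O)O)[NH2:8]`

Start with the ring of atoms in which the bonds change. At the saddle point the reacting atoms N8, C4, N2, C6 and C5 form a ring of five, and you can trace it on the labelled reactant `C/[C:4](=[N:2]/[CH2:6][C:5](=O)O)[NH2:8]`. N8 is the amino nitrogen on C4. C4 is double-bonded to N2. N2 carries the methylene carbon C6, and C6 holds the carboxyl carbon C5.

What has to happen? Read the whole step: `C/[C:4](=[N:2]/[CH2:6][C:5](=O)O)[NH2:8]>>C[C-:4]=[N+:2]=[CH2:6].O=[C:5](O)[NH2:8]`. The C4-N8 bond breaks, and the amino group leaves its carbon. The C6-C5 bond breaks, and the carboxyl group leaves the methylene. Between the two departing groups the C5-N8 bond forms. You end with two molecules, `[CH2:6]=[N+:2]=[C-:4]C` and `NC(=O)O`. In the drawn product that keeps N2, C4 bears a formal negative charge and N2 a formal positive one.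

Now the accounting, which you need in place at this point: energies are given in electronic energy at B3LYP-D3(BJ)/def2-SVP in the gas phase, unless something else is named, and a barrier is counted from the minimum at the reactant end of the path. The saddle point and the minima on both sides of it were optimised at B3LYP-D3(BJ)/def2-SVP, and each of the other levels is a single point on those structures.

Here are the questions to carry with you. How high is the barrier of this step? How far does the number move when the dispersion term is taken away, or when functional and basis set are both exchanged? What does the step cost from end to end?

Barriers come ahead of everything else: with the saddle point and the minima on both sides kept as optimised at B3LYP-D3(BJ)/def2-SVP, the barrier in electronic energy above the minimum at the reactant end of the path in the gas phase comes to 88.4 kcal/mol at B3LYP/def2-SVP, 87.0 kcal/mol at ωB97M-V/def2-TZVP and 87.7 kcal/mol at B3LYP-D3(BJ)/def2-SVP.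

And the energy from end to end? At the geometry's own level the calculation gives a reaction energy of 48.3 kcal/mol in electronic energy between the minima at the two ends of the path at B3LYP-D3(BJ)/def2-SVP in the gas phase. The same functional stripped of its dispersion term gives a reaction energy of 48.6 kcal/mol in electronic energy between the minima at the two ends of the path at B3LYP/def2-SVP//B3LYP-D3(BJ)/def2-SVP in the gas phase. The other functional with its triple-zeta basis gives a reaction energy of 54.6 kcal/mol in electronic energy between the minima at the two ends of the path at ωB97M-V/def2-TZVP//B3LYP-D3(BJ)/def2-SVP in the gas phase.

Now you can turn to the shifts of the barrier. For the dispersion term, at B3LYP-D3(BJ)/def2-SVP, in electronic energy, the D3(BJ) dispersion term moves the barrier, counted from the minimum at the reactant end of the path, by 0.7 kcal/mol, which counts as about the same. For the change of functional and basis set, going from B3LYP-D3(BJ)/def2-SVP to ωB97M-V/def2-TZVP//B3LYP-D3(BJ)/def2-SVP, in electronic energy in the gas phase, moves the barrier, counted from the minimum at the reactant end of the path, by 0.7 kcal/mol, which counts as about the same.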